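What sits on the reacting atoms? The drawing has to answer that: `O=c1o[cH:3][c:2](Cl)[cH:4][cH:7]1.CC(=O)[C:8]#[CH:9]>>CC(=O)[C:8]1=[CH:9][C@H:3]2OC(=O)[C@@H:7]1[CH:4]=[C:2]2Cl`. In the six-membered ring of `O=c1[cH:7][cH:4][c:2](Cl)[cH:3]o1`, C7 carries a hydrogen and is bonded to the carbonyl carbon, while C3 carries a hydrogen and is bonded to the ring oxygen. The chlorine stands on C2, which lies between C3 and C4, and C4 is bonded to C7. Neither C3 nor C7 bears the chlorine. In `[CH:9]#[C:8]C(C)=O`, the acetyl group stands on C8, and C9 is the terminal carbon with its hydrogen. Two bonds form, C7-C8 and C3-C9, so the acetyl-bearing carbon is joined to the carbon beside the carbonyl, and the terminal carbon is joined to the carbon beside the ring oxygen. The triple bond C8-C9 becomes a double bond. C2-C3 drops to a single bond, C7-C4 drops to a single bond, and C4-C2 rises to a double bond. The step drawn here, read from left to right, is a Diels-Alder reaction of a 2-pyrone with an alkyne.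

What has to be known now? How high is the barrier, how far apart in energy are the two sides, and how much does each answer depend on the level? The saddle point and the minima on both sides were optimised at B3LYP-D3(BJ)/def2-SVP, and every other level here is a single point on those structures. The level is B3LYP-D3(BJ)/def2-SVP in the gas phase and the energies are given in electronic energy, unless something else is named; a barrier is counted from the separated molecules.

How high is the saddle point, then? The calculation gives a 12.0 kcal/mol barrier above the separated molecules, in electronic energy at B3LYP-D3(BJ)/def2-SVP in the gas phase. And the two sides of the step? They are separated by a reaction energy between the separate, relaxed molecules of the two sides, in electronic energy at B3LYP-D3(BJ)/def2-SVP in the gas phase that comes to -44.9 kcal/mol.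

A sceptic does not stop at one level. What does B3LYP-D3(BJ)/def2-TZVP, with its other basis set, make of the same structures? For the saddle point, it returns a 15.0 kcal/mol barrier above the separated molecules, in electronic energy at B3LYP-D3(BJ)/def2-TZVP//B3LYP-D3(BJ)/def2-SVP in the gas phase. Set against B3LYP-D3(BJ)/def2-SVP, B3LYP-D3(BJ)/def2-TZVP//B3LYP-D3(BJ)/def2-SVP raises the barrier, counted from the separated molecules, by 3.0 kcal/mol, both in electronic energy in the gas phase. The two sides of the step now show a reaction energy between the separate, relaxed molecules of the two sides, in electronic energy at B3LYP-D3(BJ)/def2-TZVP//B3LYP-D3(BJ)/def2-SVP in the gas phase that comes to -37.9 kcal/mol.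

And ωB97X-D/def2-TZVP, a second functional on that basis set? The saddle point now comes out with a 19.1 kcal/mol barrier above the separated molecules, in electronic energy at ωB97X-D/def2-TZVP//B3LYP-D3(BJ)/def2-SVP in the gas phase. For the two sides, the same single points yield a reaction energy between the separate, relaxed molecules of the two sides, in electronic energy at ωB97X-D/def2-TZVP//B3LYP-D3(BJ)/def2-SVP in the gas phase that comes to -43.9 kcal/mol. Set against B3LYP-D3(BJ)/def2-SVP, ωB97X-D/def2-TZVP//B3LYP-D3(BJ)/def2-SVP raises the barrier, counted from the separated molecules, by 7.1 kcal/mol, both in electronic energy in the gas phase.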